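Note to self on this step, the reaction as drawn: `C[C@H]1C(N[C@@H](Cc2c3c(n(c2)C(C)(C)[CH:9]=[CH2:3])cccc3)C(N1)=O)=O.C1([C:8]#[N+:5][O-:1])CCCCC1>>c1cccc2n(C(C)([C@@H:9]3[CH2:3][C:8](C4CCCCC4)=[N:5][O:1]3)C)cc(C[C@H]3C(N[C@H](C(N3)=O)C)=O)c21`.

The forecaster's first thought: both new bonds should form in one transition state, though at different rates. The forecaster had the drawings, the changing bonds, the method and the questions, and no number.

The reaction is a cycloaddition of a nitrile oxide to a terminal alkene.

Reading the labels, C3 is the terminal alkene carbon of the substrate and C9 is the internal one. C9 carries a carbon with two methyl groups, and that carbon sits on the indole nitrogen. C8, N5 and O1 are the carbon, nitrogen and oxygen of the cyclohexyl nitrile oxide. In the product, C3-C8 and C9-O1 are new bonds and close a ring with N5. C3-C9 falls to a single bond. C8-N5 is a triple bond in the reactant and a double bond in the product.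

The forecaster expected C3-C8 to form faster than C9-O1, since it pictured C3 as the open carbon with the larger orbital coefficient. The forecaster argued that the neighbouring carbon with the two methyl groups should hold O1 back from C9.

On the barrier, the forecaster reasoned that the nitrile oxide would have to bend at C8 and that the alkene pi bond would be partly disrupted. It judged that the alkyl group on C8 and the indole nitrogen would change little. The forecaster argued that the flexible substrate could bind the nitrile oxide. It expected much of that binding to be lost at the saddle point, and that loss should raise the barrier. The carbon with the two methyl groups was thought to add a little more.

Now the calculation.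

Both energies and geometries were produced by OrbMol v2 (a neural network potential). The potential aims to copy ωB97M-V/def2-TZVPD. Energies and geometries both carry a correction from a small network trained on like steps at the potential's target DFT level.

Energies are gas-phase electronic energy, counted from the complex of the two partners.

The height of the climb comes up next, and the calculation returns a 22.5 kcal/mol barrier. One arrangement and conformer of the partners was followed, and a lower one is not ruled out.

The blind forecast of 16.0 kcal/mol for the barrier came out 6.5 kcal/mol too low.

The whole step comes with a reaction energy of -38.8 kcal/mol between the path's two minima.

Next, the bonds. GFN2-xTB supplied the Wiberg bond orders and the charges.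

The two new bonds show a C3-C8 bond order of 0.27 in the transition state and a C9-O1 bond order of 0.20. Among the bonds present in the reactants, the computed structure has a C3-C9 bond order of 1.68, a C8-N5 bond order of 2.10 and an N5-O1 bond order of 1.35.

Lengths come last. The product has C3-C8 at 1.51 Å at the product end of the path and C9-O1 measuring 1.44 Å at the product end of the path.

The optimised saddle point shows C3-C8 measuring 2.19 Å in the transition state.

The guess of 2.22 Å for C3-C8 was 0.03 Å too long.

On the oxygen side, the same structure has C9-O1 of length 2.25 Å at the saddle point.

The guess of 2.42 Å for C9-O1 was 0.17 Å too long.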